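`O=[C:3]([CH:8]=[N+:7]=[N-:4])[CH2:2]C1OCCO1>>[N:4]#[N:7].O=[C:3]=[CH:8][CH2:2]C1OCCO1`

`O=[C:3]([CH:8]=[N+:7]=[N-:4])[CH2:2]C1CC1>>[N:4]#[N:7].O=[C:3]=[CH:8][CH2:2]C1CC1`

One class holds both reactions shown: taken from left to right as drawn, either one is a Wolff rearrangement.

The 1,3-dioxolan-2-yl member and the cyclopropyl member share their reacting chain. The left-hand side of each holds one molecule, in which the carbonyl carbon C3 is bonded to the methylene carbon C2 and to C8, and C8 carries the diazo unit of N7 and N4. The right-hand side of each holds two molecules: dinitrogen, made of N4 and N7, and a ketene, in which C3 is doubly bonded to oxygen and to C8, and C8 is bonded to C2. C2-C8 is a new bond on the right-hand side. C2-C3 is lost, and C8-N7 is lost. C3-C8 rises to a double bond, and N7-N4, drawn double on the left-hand side, is drawn triple on the right-hand side. One group is changed: the 1,3-dioxolan-2-yl member carries a five-membered ring with two oxygen atoms, bound through the carbon between them, and the cyclopropyl member carries a three-membered carbon ring. On both sides of both members, this group stands directly on C2, an atom whose bonds change. On the left-hand side C2 links it to C3, on the right-hand side to C8.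

Right-hand side less left-hand side, taken between the separate, relaxed molecules of the two sides: that is either member's reaction energy; a difference of 1.0 kcal/mol or less is too close to call; above that, the lower reaction energy is the more negative or less positive one; the structures of reactants and products were optimised once, at B3LYP-D3(BJ)/def2-SVP, and their harmonic frequencies come from that level too; only the kind of energy changes; level and medium stay B3LYP-D3(BJ)/def2-SVP and the gas phase; in the free energies the temperature is 298.15 K and each molecule is an ideal gas at 1 atm; both reactions split one molecule into two; the entropy gained with the new free motion enters only the free energy, with a minus sign.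

In electronic energy, -23.7 kcal/mol is computed as the reaction energy of the 1,3-dioxolan-2-yl member, -22.2 kcal/mol as that of the cyclopropyl member; the two differ by 1.5 kcal/mol, with the 1,3-dioxolan-2-yl member the lower.

The 1,3-dioxolan-2-yl member's reaction energy in free energy amounts to -36.0 kcal/mol, the cyclopropyl member's to -34.0 kcal/mol; the difference comes to 2.0 kcal/mol, and the lower value belongs to the 1,3-dioxolan-2-yl member.

The difference, the cyclopropyl member's reaction energy less the 1,3-dioxolan-2-yl member's, is what a formal exchange would cost or give: the cyclopropyl member's reaction forwards together with the 1,3-dioxolan-2-yl member's backwards.

From electronic energy to free energy, -12.3 kcal/mol is the shift of the 1,3-dioxolan-2-yl member's reaction energy and -11.8 kcal/mol that of the cyclopropyl member's: the difference goes from +1.5 kcal/mol to +2.0 kcal/mol, a change of 0.5 kcal/mol.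

From 108 reactions of this class 135 pairs were formed and counted: the median sizes are 12.5 kcal/mol for the shift of a reaction energy and 0.4 kcal/mol for the change of a difference; in eight pairs out of ten the change stays at 0.7 kcal/mol or less; ranking is possible in electronic energy for 63 pairs: in free energy the ranking comes out the same in 48, opposite in none, too close to call in 15; this pair is one of the pairs counted for the class.

In the case of one more pair from this class, the difference in electronic energy serves as the estimate in free energy, to within 0.7 kcal/mol eight times out of ten; in 48 of the 63 ranked pairs the lower member stays the same; a difference changes by 0.4 kcal/mol in the median, a reaction energy on its own shifts by 12.5 kcal/mol: at least twice as much; whether the harmonic treatment is right in itself, these counts do not say.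

For this pair the rule is off by 0.5 kcal/mol, a miss within the 0.7 kcal/mol that covers eight pairs in ten; the ranking is the same both times: the 1,3-dioxolan-2-yl member lies lower in electronic energy and in free energy.

How often such an estimate holds was counted on some computed cases of the class; for further cases it may hold less often.

With the geometries unchanged, a better level, ωB97M-V/def2-TZVP, gives electronic reaction energies of -35.3 kcal/mol for the 1,3-dioxolan-2-yl member and -33.3 kcal/mol for the cyclopropyl member.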